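On seeing `O=[CH:6][NH:2][CH3:8]` set beside `[NH:2]=[CH2:8]` and `O=[CH2:6]`, the forecaster pictured one fragmentation within a ring of four atoms. The drawn structures give the bookkeeping. H8 is bonded to the methyl carbon C8 in the reactant and to the formyl carbon C6 in the product. C8-H8 breaks, C6-H8 forms, and N2-C6 breaks. C8-N2 rises to a double bond. The reacting atoms C6, N2, C8 and H8 make up the four-membered ring of the transition state.

The forecaster argued for a high barrier on three grounds. It reasoned that a hydrogen handed between two carbons inside so small a ring would sit at a badly bent angle, and that its overlap with either carbon would be poor. It reasoned that the breaking amide bond should be stiffened by delocalisation of the nitrogen lone pair into the carbonyl group, and that this delocalisation would have to be given up. It thought that the reaction would be uphill, since strong bonds were thought to be traded for weaker ones. The forecaster assumed that the formyl oxygen and the nitrogen lone pair would ease the transfer, but it expected them only to moderate the height. From the uphill energy balance the forecaster inferred that the transition state should look like the products. H8 was expected to lie closer to C6 than to C8.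

The geometry of the saddle point comes next. The calculation gives C6-H8 at 1.31 Å and C8-H8 at 1.60 Å and N2-C6 at 1.73 Å at the transition state. On the two bonds to the migrating hydrogen: C8-H8 at the transition state, 1.60 Å, is longer than C6-H8, 1.31 Å.

For the electronic side of the same picture a convention is needed: the bond orders are of Wiberg's kind, in the IAO basis and the charges are IAO charges, at B3LYP-D3(BJ)/def2-SVP on the data set's geometries. The calculation gives a bond order of 0.55 for C6-H8 at the transition state and a bond order of 0.29 for C8-H8. The amide bond shows a bond order of 0.61 for N2-C6, and its neighbour shows a bond order of 1.34 for C8-N2. On how far each has changed: C6-H8 has made 60% of its change in bond order, and C8-H8 has made 70% of its change in bond order. For the amide bond, N2-C6 has made 51% of its change in bond order. On the two breaking bonds: at the transition state, N2-C6 is less advanced than C8-H8. As an overall figure, on average the three forming and breaking bonds stand at 60% of their change in bond order at the transition state. The migrating hydrogen appears as H8 with a charge of 0.04 e, next to C6 with a charge of 0.22 e.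

The energies need their convention as well: the level is B3LYP-D3/TZVP in the gas phase and the energies are given in electronic energy, unless something else is named; a barrier is counted from the reactant as the data set optimised it on its own. The RGD1 data set gives the energies, at B3LYP-D3/TZVP; ours, on the set's geometries, are the bond orders and charges, at B3LYP-D3(BJ)/def2-SVP; the set assigned the saddle point to this reaction with a trained classifier, and it reports no path followed from it at a DFT level. The calculation gives a barrier in electronic energy at B3LYP-D3/TZVP in the gas phase (above the reactant as the data set optimised it on its own) that comes to 90.1 kcal/mol. For the balance between the two sides it gives a reaction energy of 44.2 kcal/mol in electronic energy at B3LYP-D3/TZVP in the gas phase (between the molecules of the two sides, each as the data set optimised it on its own). For the back reaction it gives a reverse barrier in electronic energy at B3LYP-D3/TZVP in the gas phase (above the separate products, each as the data set optimised it on its own) that comes to 45.9 kcal/mol.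

The verdicts can now be given item by item. On the height: the blind forecast of 82.0 kcal/mol for the barrier in electronic energy at B3LYP-D3/TZVP in the gas phase (above the reactant as the data set optimised it on its own) came out 8.1 kcal/mol too low. On the look of the saddle point: the blind forecast that the transition state would be late holds: the transition state is late. On the forming bond: the blind forecast of 1.35 Å for C6-H8 at the transition state came out 0.04 Å too long, which counts as a hit. On the breaking bond to hydrogen: the forecast of 1.48 Å for C8-H8 came out 0.12 Å too short, which counts as a hit.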